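The ring of atoms in which the bonds change, drawn in `CC[N:1]=[N+:8]=[N-:3].COCC[C:9]#[CH:2]>>CC[n:1]1[n:8][n:3][cH:2][c:9]1CCOC`, holds five atoms: N1, N8 and N3 of the azide, and C9 and C2 of the alkyne. The azide carries an ethyl group on N1; N1 is double-bonded to N8, which bears a formal positive charge, and N8 is double-bonded to the terminal N3, which bears a formal negative charge. The alkyne is a terminal one: C2 bears one hydrogen and is triple-bonded to C9, and C9 bears a chain of two methylene groups that ends in a methoxy group. In one step, N1-C9 forms between the nitrogen with the ethyl group and the carbon with the chain, and N3-C2 forms between the terminal nitrogen and the carbon with the hydrogen. N1-N8 drops to a single bond, and C9-C2 drops to a double bond. The formal charges on N8 and N3 are gone. The product holds a new five-membered ring of three nitrogen atoms and two carbon atoms.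

A card (a summary in numbers, counted over reactions of one class) of this reaction's class rests on 52 reactions that we have computed ourselves; each is, as drawn, a 1,3-dipolar cycloaddition of an azide to an alkyne; all of them pair an azide with a terminal alkyne; where a reaction has more than one path, the card counts the one that bonds the substituted carbon of the alkyne to the substituted nitrogen of the azide. From one of the card's reactions to the next the group on the azide's nitrogen and the group on the methylene carbon beside a terminal triple bond change; nothing else that is drawn differs among them. Measured from the separated molecules, every barrier here is an electronic energy at ωB97M-V/def2-TZVP//B3LYP-D3(BJ)/def2-SVP in the gas phase. Eight of ten barriers of the card lie between 16.4 kcal/mol and 19.3 kcal/mol; the median is 18.0 kcal/mol. With each member left out in turn, the median of the others misses its barrier by 1.1 kcal/mol on the mean and comes within two kcal/mol for 88% of them. This reaction's own estimate, made without it, is 18.0 kcal/mol. Calculated, this reaction's barrier is 20.7 kcal/mol. That lies over the upper end of the span of the card's middle eight tenths. Estimate and calculation lie 2.7 kcal/mol apart, the estimate too low; on the mean the card errs by 1.1 kcal/mol, so this miss is the larger. At the saddle point, the card has N1-C9 between 2.20 Å and 2.25 Å in eight of ten reactions and estimates 2.23 Å; calculated: 2.24 Å; the card has N3-C2 between 2.10 Å and 2.16 Å in eight of ten reactions and estimates 2.12 Å; calculated: 2.12 Å. Of the two forming bonds, estimate and calculation have the same one as the longer: N1-C9.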